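The bonds to be made and broken stand in the labels of `[BH3-:1][NH3+:6].C[C:5](C)=[N:8]c1cccc(C#N)c1>>[BH2:1][NH2:6].C[CH:5](C)[NH:8]c1cccc(C#N)c1`: H6-N8 and H1-C5 form, H6-N6 and B1-H1 break. The step drawn here, read from left to right, is a transfer of two hydrogens from an amine borane to an imine. The amine borane has a single bond between boron B1 and nitrogen N6. B1 carries three hydrogens, H1 among them, and a formal negative charge; N6 carries three hydrogens, H6 among them, and a formal positive charge. The imine has a double bond between carbon C5 and nitrogen N8. C5 carries two methyl groups. N8 carries a benzene ring, and that ring has a cyano group meta to N8. C5-N8 drops to a single bond, and each of its ends receives one hydrogen: C5 takes H1 from B1, and N8 takes H6 from N6. The boron-nitrogen product carries two hydrogens on B1 and two on N6, and it has no formal charges. Barriers from the separated molecules, in electronic energy, in the gas phase, on geometries optimised at B3LYP-D3(BJ)/def2-SVP. Between M06-2X/def2-TZVP and ωB97M-V/def2-TZVP this step's barrier moves by +1.7 kcal/mol: from 11.0 kcal/mol to 12.7 kcal/mol. The 122 steps of its class computed alike show +1.6 kcal/mol in the median for that change, eight of ten between +0.9 kcal/mol and +2.1 kcal/mol: this step lies inside that span. The ωB97M-V/def2-TZVP barrier of a next step computed alike is estimated from its M06-2X/def2-TZVP barrier by adding the class's median, and 0.7 kcal/mol is the allowance: eight of ten or more of the counted steps lay inside. Left as it stands, this step's 11.0 kcal/mol at M06-2X/def2-TZVP lies 1.7 kcal/mol from its barrier at ωB97M-V/def2-TZVP; counting the median in, the sum is 12.6 kcal/mol, the distance 0.1 kcal/mol: within the allowance. The 122 steps counted include this step.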